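In `Fc1ccc([C@@H:5]([C:7]#[CH:1])[O:4][CH:3]=[CH2:6])cc1>>Fc1ccc([CH:5]=[C:7]=[CH:1][CH2:6][CH:3]=[O:4])cc1`, the bond C6-C1 forms. In the same step, the bond O4-C5 breaks. As drawn, from left to right, this step is a propargyl Claisen-type [3,3]-sigmatropic rearrangement to an allene.

The reactant is a propargylic vinyl ether. Its carbon C5 is a stereocentre and bears one hydrogen, a phenyl ring with fluorine para to C5, the ethynyl group C7-C1 and the ether oxygen O4. The oxygen O4 is bonded to C5 on one side and to the vinyl group on the other. In that vinyl group, C3 bears one hydrogen and is attached to O4, while C6 is the methylene end. In the ethynyl group, C7 is the inner carbon, bonded to C5, and C1 is the terminal carbon, with one hydrogen. The reacting atoms thus run as an open chain from C1 through C7, C5, O4 and C3 to C6, and the two ends of this chain are the atoms to be joined. At the saddle point these six reacting atoms form a ring.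

Four further bonds change their order. C3-O4 rises to a double bond and C6-C3 drops to a single bond. C5-C7 rises to a double bond and C7-C1 drops to a double bond. No bond to hydrogen is among the changes, and the fluorinated ring stays on C5.

The product is an open-chain aldehyde with an allene unit. Its new carbon-carbon bond links the methylene carbon C6 to C1, C3 now bears the aldehyde oxygen, and C7 is the middle carbon of the allene, with double bonds to C5 and C1.

Gas phase, electronic energies, barriers from the reactant at its lowest located minimum; the geometries come from B3LYP-D3(BJ)/def2-SVP. At B3LYP-D3(BJ)/def2-SVP this step's barrier is 23.6 kcal/mol, at B3LYP-D3(BJ)/def2-TZVP 21.7 kcal/mol: a move by -1.9 kcal/mol. That move has a median of -1.1 kcal/mol in its class (112 steps computed alike) and runs from -1.8 kcal/mol to +0.3 kcal/mol in eight of ten: this step lies under the lower end of that span. What to allow for on a next step of this class computed alike: 1.4 kcal/mol around the barrier at B3LYP-D3(BJ)/def2-SVP with the class's median added, as in eight of ten or more of these steps. Held against this step: the sum, 22.5 kcal/mol, lies 0.8 kcal/mol from the barrier at B3LYP-D3(BJ)/def2-TZVP, 21.7 kcal/mol: inside the allowance.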